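`FC(F)(F)[C:6]#[N+:7][O-:2].CC/[CH:5]=[CH:9]/[N+](=O)[O-]>>CC[C@H:5]1[C:6](C(F)(F)F)=[N:7][O:2][C@@H:9]1[N+](=O)[O-]`

`FC(F)(F)[C:6]#[N+:7][O-:2].O=[N+]([O-])/[CH:9]=[CH:5]/C(F)(F)F>>O=[N+]([O-])[C@H:9]1[O:2][N:7]=[C:6](C(F)(F)F)[C@@H:5]1C(F)(F)F`

As drawn, from left to right, either reaction is a 1,3-dipolar cycloaddition of a nitrile oxide to an alkene.

The ethyl member and the trifluoromethyl member share one nitrile oxide. Its carbon, C6, carries a trifluoromethyl group and is tied by a triple bond to N7, which is bonded in turn to O2, with a formal plus charge on N7 and a formal minus charge on O2. Each member also has an alkene with a nitro group on C9, and the two alkene carbons, C5 and C9, each carry one hydrogen.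

In both members, two bonds form: C6-C5 and O2-C9. No bond breaks outright. C5-C9 drops to a single bond. C6-N7, a triple bond as drawn in the nitrile oxide, is a double bond in the product, and the formal charges on N7 and O2 are gone.

The one group that changes sits on C5, an atom that gains a bond: the ethyl member has an ethyl group there, and the trifluoromethyl member has a trifluoromethyl group.

Each product is a five-membered ring of O2, N7, C6, C5 and C9, with the nitro group on C9 and a trifluoromethyl group on C6. The product of the trifluoromethyl member therefore carries trifluoromethyl groups on two neighbouring ring carbons, C5 and C6, while the product of the ethyl member has its ethyl group on C5.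

One set of geometries, from B3LYP-D3(BJ)/def2-SVP, serves both levels; the numbers compared are electronic energies in the gas phase; the two barriers have one kind of zero: the separated molecules; which barrier is the lower is said only for gaps over 1.0 kcal/mol.

The barriers at M06-2X/def2-TZVP are 15.1 kcal/mol for the ethyl member and 12.6 kcal/mol for the trifluoromethyl member: the trifluoromethyl member has the lower one, by 2.5 kcal/mol.

At ωB97M-V/def2-TZVP one finds a barrier of 12.3 kcal/mol for the ethyl member and of 10.1 kcal/mol for the trifluoromethyl member: the trifluoromethyl member has the lower one, by 2.2 kcal/mol.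

The ethyl member's barrier moves by -2.8 kcal/mol from M06-2X/def2-TZVP to ωB97M-V/def2-TZVP, the trifluoromethyl member's by -2.5 kcal/mol; taken as the trifluoromethyl member's barrier less the ethyl member's, the gap is -2.5 kcal/mol at M06-2X/def2-TZVP and -2.2 kcal/mol at ωB97M-V/def2-TZVP, a move of 0.3 kcal/mol.

Taking the counted pairs of the class together, 865 pairs of 961 reactions, by size, the median move is 3.1 kcal/mol for a barrier and 0.2 kcal/mol for a gap, and eight gaps of ten move by 0.6 kcal/mol or less; 479 of the pairs have a gap that is called at M06-2X/def2-TZVP: at ωB97M-V/def2-TZVP the order is kept in 462 of these, turned round in none and too close to call in 17; this pair is among those counted.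

Turning to a further pair of the class, carry the gap over from M06-2X/def2-TZVP to ωB97M-V/def2-TZVP unchanged and allow 0.6 kcal/mol, which covers eight cases of ten; the barriers themselves move at least twice as far: 3.1 kcal/mol in the median against 0.2 kcal/mol; these numbers leave aside how near either level comes to the truth.

This pair's own move of the gap, 0.3 kcal/mol, lies within the 0.6 kcal/mol of eight in ten; the trifluoromethyl member has the lower barrier at M06-2X/def2-TZVP and at ωB97M-V/def2-TZVP alike: the order holds.

How often such an estimate holds was counted on some computed cases of the class; for further cases it may hold less often.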